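`C[Si](C)(C)C/[CH:9]=[CH:3]/[CH2:4][S@:5](C)=[O:8]`

C9-O8 forms and C4-S5 breaks. The reaction is `C[Si](C)(C)C/[CH:9]=[CH:3]/[CH2:4][S@:5](C)=[O:8]>>C[Si](C)(C)C[C@@H:9]([O:8][S:5]C)[CH:3]=[CH2:4]`. As drawn, from left to right, this step is a [2,3]-sigmatropic rearrangement of an allylic sulfoxide or selenoxide (the Mislow-Evans type).

The reactant, `C[S@:5](=[O:8])[CH2:4]/[CH:3]=[CH:9]/C[Si](C)(C)C`, holds a chain of three carbons, C4, C3 and C9, with a sulfinyl group at one end and a silicon-bearing group at the other. C4 is a methylene carbon bonded to S5 and to C3. C3 and C9 are the two alkene carbons, each with one hydrogen, and the double bond between them is drawn trans. C9 also carries a trimethylsilylmethyl group: a methylene carbon bonded to silicon, which in turn bears three methyl groups. The silicon stands one carbon away from C9 and takes part in none of the bonds that change. S5 carries a methyl group, the oxygen O8 and C4, and it is drawn as a stereocentre. O8 is bonded to S5 alone, and C9, the carbon it has to reach, lies at the other end of the allyl chain from sulfur.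

C3-C4 rises to a double bond, and C9-C3 and S5-O8 drop to single bonds. The product, `[CH2:4]=[CH:3][C@@H:9](C[Si](C)(C)C)[O:8][S:5]C`, is a sulfenate ester with a new C9-O8 bond and a new terminal alkene, in which C4 is a methylene end. C9 now bears O8, C3, one hydrogen and the trimethylsilylmethyl group, and it is a stereocentre as drawn. S5 is left with O8 and the methyl group.

Gas phase, electronic energies, barriers from the reactant at its lowest located minimum; the geometries come from B3LYP-D3(BJ)/def2-SVP. From M06-2X/def2-TZVP to ωB97M-V/def2-TZVP this step's barrier goes from 25.6 kcal/mol to 25.8 kcal/mol: by +0.2 kcal/mol. Over 99 steps of the class, computed alike, that change has a median of +0.4 kcal/mol; its middle eight tenths run from -0.2 kcal/mol to +1.0 kcal/mol: this step lies inside that span. Between M06-2X/def2-TZVP and ωB97M-V/def2-TZVP the class's median move is small, +0.4 kcal/mol: on a next step of this class computed alike it is the allowance that counts: 0.6 kcal/mol around the barrier at M06-2X/def2-TZVP with the median added, as in eight of ten or more of these steps. For this step the sum is 26.0 kcal/mol and the barrier at ωB97M-V/def2-TZVP 25.8 kcal/mol: 0.2 kcal/mol apart, within the allowance; with nothing added the two barriers lie 0.2 kcal/mol apart; this step is one of the 99 steps counted.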